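`COc1cccc[c:1]1[O:6][C:8](SC)=[S:4]>>COc1cccc[c:1]1[S:4][C:8](SC)=[O:6]`

`CS[C:8](=[S:4])[O:6][c:1]1ccccc1-c1cccc(C#N)c1>>CS[C:8]([S:4][c:1]1ccccc1-c1cccc(C#N)c1)=[O:6]`

As drawn, from left to right, either reaction is a 1,3 shift of an aryl group from oxygen to sulfur in O-aryl thiono compounds.

One group is swapped between the two structures, and it stands on the ring carbon next to C1. In the methoxy member that carbon carries a methoxy group. In the 3-cyanophenyl member it carries a second benzene ring, joined through a carbon-carbon single bond, with a cyano group meta to that link. Everything else is shared. Each reactant has a benzene ring whose carbon C1 holds O6, and O6 is bonded to the thiocarbonyl carbon C8. C8 has a double bond to S4 and also carries a methylthio group, which stays in place in both reactions.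

In both reactions C1-S4 forms and C1-O6 breaks, so the ring ends up on S4. O6-C8 rises to a double bond and C8-S4 drops to a single bond. C1 is thus the atom where one bond forms and another breaks. The swapped group sits one ring atom away from it and has no bond to O6, S4 or C8.

Each product is a carbonyl compound: C1 holds S4, S4 is bonded to C8, and C8 has its double bond to O6. In the product of the methoxy member the methoxy group is next to the sulfur-bearing ring carbon, and in the product of the 3-cyanophenyl member the cyano-bearing ring is.

No structure is optimised anew for either level: the geometries are those of B3LYP-D3(BJ)/def2-SVP; the numbers compared are electronic energies in the gas phase; gaps of 1.0 kcal/mol or less are left uncalled; both members' barriers are counted from the reactant at its lowest located minimum. At B3LYP/def2-SVP one finds a barrier of 41.5 kcal/mol for the methoxy member and of 39.7 kcal/mol for the 3-cyanophenyl member; the 3-cyanophenyl member's is the lower by 1.8 kcal/mol. The methoxy member's barrier stands at 41.5 kcal/mol and the 3-cyanophenyl member's at 40.1 kcal/mol at B3LYP-D3(BJ)/def2-SVP: the two lie 1.4 kcal/mol apart, and the 3-cyanophenyl member has the lower barrier. The methoxy member's barrier moves by 0.0 kcal/mol from B3LYP/def2-SVP to B3LYP-D3(BJ)/def2-SVP, the 3-cyanophenyl member's by +0.4 kcal/mol: the gap (the 3-cyanophenyl member's barrier less the methoxy member's) goes from -1.8 kcal/mol to -1.4 kcal/mol and so moves by 0.4 kcal/mol. For the 160 pairs counted in this class, which 145 reactions make up, by size, the median move is 0.3 kcal/mol for a barrier and 0.1 kcal/mol for a gap, and eight gaps of ten move by 0.5 kcal/mol or less; taken over the 48 pairs whose gap is called at B3LYP/def2-SVP: the same order at B3LYP-D3(BJ)/def2-SVP in 39, the other order in none, too close to call in 9; this pair is among those counted. As for a further pair of this class, the gap at B3LYP/def2-SVP stands for the gap at B3LYP-D3(BJ)/def2-SVP, give or take 0.5 kcal/mol in eight cases of ten; the barriers themselves move at least twice as far: 0.3 kcal/mol in the median against 0.1 kcal/mol; none of these numbers says how accurate either level is. The gap of this pair moves by 0.4 kcal/mol, which lies within the 0.5 kcal/mol that covers eight cases of ten; the pair's order holds: the 3-cyanophenyl member has the lower barrier at B3LYP/def2-SVP and at B3LYP-D3(BJ)/def2-SVP.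

How often such an estimate holds was counted on some computed cases of the class; for further cases it may hold less often.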